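I start with what the drawing shows. The reactant is `C[C@H:6]1CC[O:1][C@H:2]1C`, a ring of five atoms with one oxygen, O1. C2 sits next to O1 and carries a methyl group and the hydrogen H2. C6 is the ring neighbour of C2 and carries a methyl group of its own. The product is `C[CH2:6]CC[O+:1]=[C-:2]C`, an open chain. There C2 holds only its methyl group and O1, with a formal negative charge on C2 and a formal positive charge on O1.

I list the bond changes. C6-C2 breaks, so the ring opens. C2-H2 breaks. C6-H2 forms. The three reacting atoms C2, H2 and C6 make a ring of three atoms at the transition state. H2 moves from one carbon to its neighbour, and the bond between these two carbons is given up in the same step.

What would one expect without any number? The forecaster reasoned that the step, run backwards, would be a divalent carbon inserting into a carbon-hydrogen bond. It reasoned that such an insertion should need little energy, so the forward barrier was expected to lie close above a costly product. The forecaster thought that only the lone pair of O1 would soften the cost of leaving C2 with two partners. From the same backward view the forecaster concluded that the transition state would come late on the forward path. It reasoned that H2 would be pulled off C2 and would settle on C6 only afterwards. The forecaster pictured two stages: the ring bond would stretch up to the transition state, and the hydrogen would finish its move beyond it.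

Now I walk the path. I fix the conventions: the level is B3LYP-D3(BJ)/def2-SVP in the gas phase and the energies are given in electronic energy, unless something else is named; a barrier is counted from the minimum at the reactant end of the path. Also, the bond orders are of Wiberg's kind, in the IAO basis.

I look at a point on the climb and ask where H2 stands between its two carbons there. The calculation gives this: 22% into the stretch of the path in which the bonds change, the electronic energy at B3LYP-D3(BJ)/def2-SVP in the gas phase stands at 66.0 kcal/mol above the minimum at the reactant end of the path; C6-H2 is 1.92 Å long (bond order 0.04), C2-H2 is 1.10 Å long (0.89), C6-C2 is 2.19 Å long (0.72).

Next question: where is the top? In the calculation the transition state lies at 44% of the stretch of the path in which the bonds change. On its position: the blind forecast that the transition state would be late does not hold: judged by how far the bond changes have come, the transition state is central.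

How high is it? The calculation gives an 85.4 kcal/mol barrier in electronic energy above the minimum at the reactant end of the path at B3LYP-D3(BJ)/def2-SVP in the gas phase. Single points on the same geometries give an 88.7 kcal/mol barrier in electronic energy above the minimum at the reactant end of the path at ωB97M-V/def2-TZVP//B3LYP-D3(BJ)/def2-SVP in the gas phase. On the height: the blind forecast of 72.0 kcal/mol for the barrier in electronic energy above the minimum at the reactant end of the path at B3LYP-D3(BJ)/def2-SVP in the gas phase came out 13.4 kcal/mol too low.

Now the two bonds to H2. By the calculation C2-H2 reaches half of its change at 45% of the stretch of the path in which the bonds change, and C6-H2 reaches half of its change at 46% of that stretch. On the sequence: the blind forecast that C2-H2 would change before C6-H2 along the path stays open: the calculation does not settle it.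

And the course of the path as a whole? Here the forecast that the path would run in two stages does not hold: the path has a single stage.

I go on to the product end. What I want to see there is the distance between the two carbons, the place of H2, and the energy. The calculation finds that 99% into the stretch of the path in which the bonds change, the electronic energy at B3LYP-D3(BJ)/def2-SVP in the gas phase stands at 74.3 kcal/mol above the minimum at the reactant end of the path; C6-H2 is 1.10 Å long (bond order 0.89), C2-H2 is 1.96 Å long (0.06), C6-C2 is 2.81 Å long (0.04).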